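The reactant is an alkene that bears a primary amide group and an amino group on one carbon, and a hydrogen and a hydroperoxy group on the other. The whole step reads `N[C:4](=O)/[C:3](=[CH:9]/OO)[NH2:5]>>N[C:4](=O)[CH:9](OO)[C-:3]=[NH2+:5]`. As drawn, the amide carbon passes from one alkene carbon to its neighbour: C4-C9 forms and C4-C3 breaks. The product is drawn with a carbanion joined by a double bond to a cationic nitrogen.

In e, and in the order reactant end of the path, transition state, product end, the labelled atoms bear these IAO charges, at B3LYP-D3(BJ)/def2-SVP: N5 -0.47, -0.41, -0.31; C3 0.05, -0.14, -0.18; C4 0.42, 0.43, 0.43; C9 -0.04, 0.06, 0.02. C3 is the alkene carbon that carries the amino group and, on the reactant side, the amide group; in the calculation the largest shift toward negative charge among the labelled atoms on the way to the transition state is C3's: 0.19 e. C9 is the other alkene carbon, the one with the hydroperoxy group and a hydrogen; among the labelled atoms C9 has become more positive by 0.10 e on the way to the transition state, more than any other. By the transition state the larger part of the shift in charge on the labelled atoms has taken place.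

The Wiberg bond orders (IAO basis, at B3LYP-D3(BJ)/def2-SVP) of the bonds that change, again at the reactant end of the path, the transition state and the product end: C4-C9 0.02, 0.48, 0.91; C4-C3 0.97, 0.54, 0.01; C3-N5 1.18, 1.36, 1.69; C3-C9 1.63, 1.28, 1.04. At the transition state the amide carbon C4 bridges C3 and C9, and these three atoms close a ring, while the amino nitrogen N5 lies outside it. C4-C3 makes up 67% of the stretching of the two forming and breaking bonds in the transition state's imaginary mode (512i cm-1): the largest share. Reactant end of the path, transition state, product end: in that order, the sum of the Wiberg orders of the changing bonds that end at one atom: C3 (C4-C3, C3-N5 and C3-C9): 3.78, 3.18, 2.74, the transition state's neither the lowest nor the highest of the three by as much as 0.10; C9 (C4-C9 and C3-C9): 1.65, 1.76, 1.95, the transition state's neither the lowest nor the highest of the three by as much as 0.10. For the passage of the amide group from C3 to C9 the calculation gives a 55.3 kcal/mol barrier in electronic energy above the minimum at the reactant end of the path at ωB97M-V/def2-TZVP//B3LYP-D3(BJ)/def2-SVP in the gas phase.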